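`C[C:6](C)=[S+:7][O-:5].Fc1cc(F)cc([C:2]#[CH:8])c1`

Two bonds have to be made, C6-C8 and O5-C2, in the reaction `C[C:6](C)=[S+:7][O-:5].Fc1cc(F)cc([C:2]#[CH:8])c1>>C[C:6]1(C)[S:7][O:5][C:2](c2cc(F)cc(F)c2)=[CH:8]1`.

The step drawn here, read from left to right, is a 1,3-dipolar cycloaddition of a sulfine (a thiocarbonyl oxide) to an alkyne.

Which molecules stand on the left? The sulfine `C[C:6](C)=[S+:7][O-:5]` has C6 doubly bonded to S7, and S7 singly bonded to O5. As drawn, S7 carries a formal positive charge and O5 a formal negative one. C6 bears two methyl groups. The alkyne `[CH:8]#[C:2]c1cc(F)cc(F)c1` has a terminal triple bond, C8-C2. C8 carries a hydrogen, and C2 carries a phenyl ring with a fluorine at each of the two positions meta to the alkyne substituent.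

What stands on the right? A single molecule, `C[C:6]1(C)[CH:8]=[C:2](c2cc(F)cc(F)c2)[O:5][S:7]1`, built on a five-membered ring with the atoms in the order C6, S7, O5, C2, C8. It carries no formal charge.

Which bonds are new, and which are gone? C6-C8 is new and joins the sulfine carbon to the alkyne carbon that bears the hydrogen. O5-C2 is new as well and joins the sulfine oxygen to the alkyne carbon that bears the aryl ring. No pair of atoms bonded on the left comes apart on the right. C6-S7 drops to a single bond. C8-C2, triple on the left, is the one double bond of the ring on the right.

What surrounds the reacting atoms in the product? C6 is bonded to two methyl carbons, S7 and C8. C2 is bonded to O5, C8 and the aryl ring. S7 has C6 and O5 as its two neighbours.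

Electronic energies in the gas phase are used throughout; the two levels differ in how the energy is computed, not in the structures: the geometries are those of B3LYP-D3(BJ)/def2-SVP; by reaction energy is meant the difference between the separate, relaxed molecules of the two sides. At B3LYP-D3(BJ)/def2-SVP this step's reaction energy is -60.4 kcal/mol; at ωB97M-V/def2-TZVP it is -49.1 kcal/mol; the shift is +11.3 kcal/mol. For this class (679 counted steps), the median shift is +11.6 kcal/mol, with eight of ten between +9.0 kcal/mol and +13.7 kcal/mol; this step, one of those counted, lies inside that span. Given a further step of the class, the class's rule gives that step's reaction energy at ωB97M-V/def2-TZVP as the one at B3LYP-D3(BJ)/def2-SVP plus 11.6 kcal/mol, with a margin of 2.6 kcal/mol (how far that span reaches from its median); what the margin covers is the shift's spread among the counted steps, not the error of either level. For this step the rule yields -60.4 kcal/mol plus 11.6 kcal/mol, that is -48.8 kcal/mol, where ωB97M-V/def2-TZVP gives -49.1 kcal/mol, 0.3 kcal/mol away, inside the margin.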